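`[H]/N=[C:6](/C)[CH:2](N)[C:1](=[O:7])[N:4]=[CH2:5]>>[H]/N=[C:6](/C)[N+:4](/[C:1]([O-:7])=[CH:2]/N)=[CH2:5]`

As drawn, the reactant is a chain in which a carbon bearing an amino group joins an imine carbon to an amide-like carbonyl, whose nitrogen carries a terminal methylene group by a double bond. In the product the imine carbon sits on that nitrogen, now a cationic centre, beside an enolate oxygen. C6-N4 forms and C2-C6 breaks.

In the order reactant end of the path, transition state, product end, the bonds that change have these Wiberg orders (IAO basis, at B3LYP-D3(BJ)/def2-SVP): C6-N4 0.00, 0.42, 0.96; C2-C6 0.95, 0.22, 0.01; C5-N4 1.95, 1.64, 1.45; C2-C1 0.93, 1.16, 1.32; C1-O7 1.80, 1.58, 1.47.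

C6 is the imine carbon with the methyl group, and it changes its partner from the amino-bearing carbon C2 to the nitrogen N4; in the calculation, at the transition state C2-C6, which breaks, has gone through 77% of its change in bond order, the most among the bonds that form or break, and C6-N4, which forms, through 44%, the least.

A synchronicity of 1 would mean that the bonds that form or break (C6-N4 and C2-C6) have all gone through the same share of their change in bond order at the transition state; it is 0.72, and the bonds that only change their order are not counted in it.

Again reactant end, transition state, product end of the path: the labelled atoms' IAO charges, at B3LYP-D3(BJ)/def2-SVP, in e: N4 -0.24, -0.21, -0.06; C6 0.18, 0.21, 0.26; C2 -0.07, -0.08, -0.12; C1 0.44, 0.34, 0.28; O7 -0.41, -0.53, -0.59; C5 -0.05, -0.17, -0.23.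

C5 is the methylene carbon doubly bonded to N4, and O7 is the oxygen on the carbonyl carbon C1; among the labelled atoms C5 and O7 have become more negative on the way to the transition state, by 0.12 e and 0.12 e, more than any other. C5 sits next to the bond C6-N4, being attached to its nitrogen end. O7 lies two atoms away from C2 and from N4, with C1 between, and touches neither the bond C2-C6 nor the bond C6-N4.

Of the whole shift in charge on the labelled atoms about half lies before the transition state.

For the passage of the imine carbon C6 from carbon to nitrogen the computed path has a barrier of 62.2 kcal/mol in electronic energy above the minimum at the reactant end of the path at ωB97M-V/def2-TZVP//B3LYP-D3(BJ)/def2-SVP in the gas phase.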